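`COCc1c[cH:7][cH:11][cH:10][c:3]1[O:2][CH2:6][CH:8]=[CH2:1]>>COCC1=C[CH:7]=[CH:11][C@H:10]([CH2:1][CH:8]=[CH2:6])[C:3]1=[O:2]`

`CC(=O)OCc1c[cH:7][cH:11][cH:10][c:3]1[O:2][CH2:6][CH:8]=[CH2:1]>>CC(=O)OCC1=C[CH:7]=[CH:11][C@@H:10]([CH2:1][CH:8]=[CH2:6])[C:3]1=[O:2]`

The pair shown is made of two reactions of a single class: from left to right as drawn, a Claisen-type [3,3]-sigmatropic rearrangement of an allyl vinyl or allyl aryl ether, sulfide or amine each time.

The methoxymethyl member and the acetoxymethyl member share the same reacting framework. Each left-hand side is an allyl aryl ether built on a benzene ring. The ether oxygen O2 is attached to the ring at C3 and to the allyl chain at C6, and the chain ends in the double bond between C8 and C1. C10 is a ring carbon bonded to C3, and it bears one hydrogen. Each right-hand side is a six-membered ring ketone with two ring double bonds, and its allyl chain has a terminal double bond.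

The right-hand side has the new bond C10-C1, and O2-C6 is lost. C3-O2 rises to a double bond, which is the ketone of the product. C6-C8 rises to a double bond, and C11-C7 rises to a double bond. C8-C1 drops to a single bond, C10-C3 drops to a single bond, and C10-C11 drops to a single bond. C10 now carries its hydrogen and the allyl chain, attached through C1.

The one group that is changed is a methoxymethyl group in the methoxymethyl member and an acetoxymethyl group in the acetoxymethyl member. On both sides of each reaction it is attached to the unlabelled ring carbon bonded to C3, next to an atom whose bonds change.

The reaction energies compared are electronic ones, for the gas phase; the same structures, those optimised at B3LYP-D3(BJ)/def2-SVP, are used at both levels; lower means further towards the negative; at 1.0 kcal/mol or less apart, two reaction energies are too close to call; a reaction energy is, for both members, the difference between the reactant and the product, each at its lowest located minimum, left-hand side subtracted from right-hand side.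

At B3LYP/def2-SVP the reaction energy of the methoxymethyl member is 9.0 kcal/mol and that of the acetoxymethyl member 11.7 kcal/mol: a difference of 2.7 kcal/mol, and the methoxymethyl member lies lower.

At B3LYP-D3(BJ)/def2-SVP, 8.9 kcal/mol is computed as the reaction energy of the methoxymethyl member, 9.4 kcal/mol as that of the acetoxymethyl member; neither is named as the lower, since 0.5 kcal/mol is too close to call.

The difference, the acetoxymethyl member's reaction energy less the methoxymethyl member's, is what a formal exchange would cost or give: the acetoxymethyl member's reaction forwards together with the methoxymethyl member's backwards.

As the level changes, the methoxymethyl member's reaction energy shifts by -0.1 kcal/mol, the acetoxymethyl member's by -2.3 kcal/mol; the difference between the two changes by 2.2 kcal/mol, from +2.7 kcal/mol to +0.5 kcal/mol.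

From 1,517 reactions of this class 1,479 pairs were formed and counted: a reaction energy shifts by 1.5 kcal/mol in the median, a difference by 0.7 kcal/mol (sizes only); eight in ten differences change by 1.5 kcal/mol at most; ranking is possible at B3LYP/def2-SVP for 1,088 pairs: at B3LYP-D3(BJ)/def2-SVP the ranking comes out the same in 931, opposite in 5, too close to call in 152; this pair is part of that count.

For a pair of the class that was not counted, take the difference as it stands at B3LYP/def2-SVP and use that value at B3LYP-D3(BJ)/def2-SVP: eight pairs out of ten stay within 1.5 kcal/mol; in 931 of the 1,088 ranked pairs the lower member stays the same; for a single reaction energy the median shift is 1.5 kcal/mol, two times the difference's 0.7 kcal/mol or more; the 1.5 kcal/mol reflects how the differences scatter, not how accurate either level is.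

For this pair the rule is off by 2.2 kcal/mol, a miss outside the 1.5 kcal/mol that covers eight pairs in ten; the ranking that can be given at B3LYP/def2-SVP, with the methoxymethyl member lower, is too close to call at B3LYP-D3(BJ)/def2-SVP.

How often such an estimate holds was counted on some computed cases of the class; for further cases it may hold less often.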